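Shown `COc1cccc([C:8](=[O:1])[CH:6]=[C:2]=[O:9])c1.CO[C:10]#[CH:5]>>COc1cccc(-[c:8]2[o:1][c:10](OC)[cH:5][c:2](=[O:9])[cH:6]2)c1`, the forecaster thought the ketene carbon C2 the most electrophilic site in the molecule.

As drawn, from left to right, this step is a [4+2] cycloaddition of an alpha-oxoketene with an alkyne to a 4H-pyran-4-one.

Partner A is `COc1cccc([C:8](=[O:1])[CH:6]=[C:2]=[O:9])c1`, which bears O1, C2, C6, C8 and O9, and partner B is `[CH:5]#[C:10]OC`, which bears C5 and C10.

The drawing can be read from one end to the other. C8 carries O1 and the methoxyphenyl ring, C6 links C8 to C2, and C2 carries O9. On the alkyne, C10 bears the methoxy group and C5 bears a hydrogen. Two bonds form, O1-C10 and C2-C5. The product is drawn with a six-membered ring that holds one oxygen. In that drawing O1-C8 and C6-C2 drop to single bonds and C5-C10 drops from a triple to a double bond, while C8-C6 rises to a double bond.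

The forecaster reasoned that the acyl group conjugated through C6 would add to the electron demand at C2. It reasoned that the methoxy group would push electrons into the triple bond and that C5 would become the nucleophilic end. The forecaster expected C10 to be the end that bonds to the nucleophilic oxygen O1. It expected a short forming C2-C5 and a long forming O1-C10 at the saddle point. The forecaster argued that a ketene would react at its central carbon with very little change of shape. Because the partners should be strongly polarized toward each other, a low barrier was expected. The forecaster judged that two new bonds and a conjugated ring would release enough energy to push the transition state early.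

How high is the climb? Unless something else is named, an energy here is an electronic energy at PBE0-D3(BJ)/def2-TZVP on geometries from B3LYP-D3(BJ)/def2-SVP in the gas phase, and a barrier is counted from the separated molecules. Across the functionals tried, the barrier in electronic energy above the separated molecules in the gas phase, always with the saddle point and the minima on both sides as optimised at B3LYP-D3(BJ)/def2-SVP, comes to 3.4 kcal/mol at B3LYP-D3(BJ)/def2-SVP, 7.3 kcal/mol at B3LYP/6-31G(d), 6.5 kcal/mol at B3LYP-D3(BJ)/def2-TZVP, 10.7 kcal/mol at M06-2X/def2-TZVP and 5.8 kcal/mol at PBE0-D3(BJ)/def2-TZVP. The blind forecast of 12.0 kcal/mol for the barrier in electronic energy above the separated molecules at PBE0-D3(BJ)/def2-TZVP//B3LYP-D3(BJ)/def2-SVP in the gas phase was 6.2 kcal/mol too high.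

The step as a whole comes with a reaction energy of -75.7 kcal/mol in electronic energy between the separate, relaxed molecules of the two sides at PBE0-D3(BJ)/def2-TZVP//B3LYP-D3(BJ)/def2-SVP in the gas phase. On the medium, going from the gas phase to the SMD (solvation model based on density) continuum model of toluene at B3LYP-D3(BJ)/def2-SVP, in electronic energy, raises the barrier, counted from the separated molecules, by 1.2 kcal/mol, and going from the gas phase to the SMD (solvation model based on density) continuum model of acetonitrile at B3LYP-D3(BJ)/def2-SVP, in electronic energy, raises the barrier, counted from the separated molecules, by 2.2 kcal/mol.

Now the geometry of the saddle point, beginning with the carbon-carbon bond. The optimised structure has C2-C5 at 2.09 Å at the transition state. The forecast of 2.05 Å for C2-C5 was 0.04 Å too short, which counts as a hit. The carbon-oxygen bond comes next, with O1-C10 at 2.64 Å. The forecast of 2.65 Å for O1-C10 was 0.01 Å too long, which counts as a hit. The finished ring has C2-C5 at 1.46 Å at the product end of the path and O1-C10 at 1.35 Å.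

What does it cost to bring the two molecules into that shape? The 16.3 kcal/mol of electronic energy to distort partner A, the 5.6 kcal/mol of electronic energy to distort partner B and the electronic interaction energy of -18.5 kcal/mol between them add up to the barrier of 3.4 kcal/mol in electronic energy above the separated molecules at B3LYP-D3(BJ)/def2-SVP in the gas phase. Judged by its distortion energy at this level, the ketene, partner A, changes shape more than the forecaster expected. Electrons move as well, and here a convention is needed. Charges are IAO charges and bond orders are Wiberg bond orders in the IAO basis, at B3LYP-D3(BJ)/def2-SVP. Between the molecules, partner B has given up 0.23 e of charge at the transition state, and partner A has taken up 0.23 e of charge at the transition state. On the orbital side, the gap from the HOMO of partner B to the LUMO of partner A at B3LYP-D3(BJ)/def2-SVP, 4.8 eV, is smaller than the gap from the HOMO of partner A to the LUMO of partner B at B3LYP-D3(BJ)/def2-SVP, 7.7 eV.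

Inside partner A, the transition state shows a bond order of 1.18 for C8-C6 at the transition state, a bond order of 1.63 for O1-C8 and a bond order of 1.47 for C6-C2. For the new bonds, the bond order of O1-C10 at the transition state, 0.03, is smaller than that of C2-C5, 0.31.

How far has each new bond come? C2-C5 stands at 28% of its change in bond order at the transition state, and O1-C10 stands at 3% of its change in bond order. On average the two forming bonds stand at 15% of their change in bond order, and the structure has a synchronicity of 0.16 at the transition state. The path has a single stage. The blind forecast that the transition state would be early holds: the saddle point is early. On the same geometries the more reliable ωB97M-V/def2-TZVP gives this step a barrier of 10.3 kcal/mol and a reaction energy of -68.4 kcal/mol.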